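`CC[C@@:1]1(c2cc(F)cc(F)c2)[CH2:3][C:7](=O)[O:6]1>>CC[C:1](c1cc(F)cc(F)c1)=[O:6].O=[C:7]=[CH2:3]`

`CC[C@@:1]1(c2ccc(F)cc2)[CH2:3][C:7](=O)[O:6]1>>CC[C:1](c1ccc(F)cc1)=[O:6].O=[C:7]=[CH2:3]`

The two reactions shown share their class: either one, taken from left to right as drawn, is a [2+2] cycloreversion of a beta-lactone to a ketene and a carbonyl compound.

The 3,5-difluorophenyl member and the 4-fluorophenyl member have the same four-membered ring on the left-hand side, running C1, C3, C7, O6. In each, the left-hand side is one molecule, a beta-lactone: C1 carries an ethyl group and an aryl group, C3 is a methylene carbon, and C7 is the carbonyl carbon of the lactone. The right-hand side of each is two molecules. One is ketene, which holds C3 and C7 and is the identical molecule for both members. The other is an aryl ethyl ketone, which holds C1 and O6. Two ring bonds are gone on the right-hand side: C3-C1 breaks and O6-C7 breaks. The remaining two ring bonds change as drawn: C3-C7 rises to a double bond, and C1-O6 rises to a double bond.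

The one group that is changed is the aryl group on C1. The 3,5-difluorophenyl member has a fluorine atom at both meta positions of that benzene ring, and the 4-fluorophenyl member has one fluorine atom at the para position. On each side of the reaction the group is bonded directly to C1, an atom whose bonds change; on the right-hand side C1 is the carbonyl carbon of the ketone. The fluorine atoms stand on carbons of the benzene ring, none of which is a reacting atom.

Two reaction energies within 1.0 kcal/mol of each other are too close to call; otherwise the more negative one is named as the lower; the four numbers rest on the structures optimised at B3LYP-D3(BJ)/def2-SVP, on which the harmonic frequencies are computed at the same level; the four reaction energies are computed at B3LYP-D3(BJ)/def2-SVP for the gas phase; a reaction energy is, for both members, the difference between the separate, relaxed molecules of the two sides, left-hand side subtracted from right-hand side; the conditions behind a free energy are an ideal gas at 1 atm for each molecule, and 298.15 K; where one molecule becomes two, vibration is traded for the free motion of a further molecule, and the entropy so gained puts the reaction energy in free energy below the electronic one.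

In electronic energy, 26.3 kcal/mol is computed as the reaction energy of the 3,5-difluorophenyl member, 25.2 kcal/mol as that of the 4-fluorophenyl member: a difference of 1.1 kcal/mol, and the 4-fluorophenyl member lies lower.

The 3,5-difluorophenyl member has a reaction energy of 9.1 kcal/mol in free energy, the 4-fluorophenyl member one of 8.2 kcal/mol; neither is named as the lower, since 0.9 kcal/mol is too close to call.

The difference, the 4-fluorophenyl member's reaction energy less the 3,5-difluorophenyl member's, is itself a reaction energy: that of a formal exchange, the 4-fluorophenyl member's reaction run forwards and the 3,5-difluorophenyl member's run backwards.

As the kind of energy changes, the 3,5-difluorophenyl member's reaction energy shifts by -17.2 kcal/mol, the 4-fluorophenyl member's by -17.0 kcal/mol; the difference between the two changes by 0.2 kcal/mol, from -1.1 kcal/mol to -0.9 kcal/mol.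

Within the class (170 counted pairs from 138 reactions), this change of the kind of energy shifts a reaction energy by 17.6 kcal/mol and the difference within a pair by 0.6 kcal/mol, median sizes; in eight pairs out of ten the difference changes by at most 1.1 kcal/mol; a lower member can be named in electronic energy in 136 pairs: in free energy the same member is lower in 124, the other in none, and the call is too close in 12; that count includes this pair.

In the case of one more pair from this class, the difference in electronic energy is kept as the estimate in free energy, with 1.1 kcal/mol either way covering eight cases out of ten; the ranking is kept in 124 of 136 ranked pairs; single reaction energies are shifted at least twice as much, 17.6 kcal/mol against 0.6 kcal/mol in the median; whether the harmonic treatment is right in itself, these counts do not say.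

This pair: a change of 0.2 kcal/mol in the difference, within the 1.1 kcal/mol that covers eight pairs in ten; in electronic energy the lower reaction energy belongs to the 4-fluorophenyl member; in free energy the call is too close.

How often such an estimate holds was counted on some computed cases of the class; for further cases it may hold less often.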